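`O=[N+]([O-])/[CH:7]=[CH:8]/[CH:3]=[CH2:2].N#C[C:1]#[C:4]C#N>>N#C[C:1]1=[C:4](C#N)[C@H:7]([N+](=O)[O-])[CH:8]=[CH:3][CH2:2]1`

`C/[CH:7]=[CH:8]/[CH:3]=[CH2:2].N#C[C:1]#[C:4]C#N>>C[C@H:7]1[CH:8]=[CH:3][CH2:2][C:1](C#N)=[C:4]1C#N`

As drawn, from left to right, either reaction is a Diels-Alder reaction with an alkyne as the dienophile.

In the nitro member and the methyl member alike, the dienophile is the same alkyne: C1 and C4 are joined by a triple bond, and each carries one cyano group. The diene has the same four-carbon chain in both, running C2, C3, C8, C7, with double bonds drawn at C2-C3 and C8-C7, a single bond at C3-C8, and C2 as an unsubstituted methylene end. Two bonds form, C2-C1 and C7-C4, and no bond breaks. In the same step, C2-C3 and C8-C7 each drop to a single bond, C3-C8 rises to a double bond, and C1-C4 is drawn as a double bond in the product. The one group that is changed stands on C7, an atom that gains a new bond: the nitro member carries a nitro group there, attached through its nitrogen, and the methyl member carries a methyl group. Each product is a six-membered carbocycle with ring double bonds at C1-C4 and C3-C8, a cyano group on each of C1 and C4, a methylene at C2, and C7 as a stereocentre bearing one hydrogen and the changed group.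

A gap is called only where it is larger than 1.0 kcal/mol; each structure is the one optimised in the gas phase, and the solvent model is laid on it by a single point; for either member a barrier is the height above the separated molecules; all barriers here are electronic energies from one level, B3LYP-D3(BJ)/def2-SVP.

The nitro member comes to a barrier of 16.1 kcal/mol in the gas phase, the methyl member to one of 8.7 kcal/mol; the gap is 7.4 kcal/mol, and the lower barrier is the methyl member's.

In a conductor-like polarizable continuum model of toluene one finds a barrier of 14.7 kcal/mol for the nitro member and of 7.4 kcal/mol for the methyl member, a gap of 7.3 kcal/mol with the methyl member as the lower.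

Going from the gas phase to the conductor-like model of toluene, the barrier of the nitro member moves by -1.4 kcal/mol, that of the methyl member by -1.3 kcal/mol; the gap, the methyl member's barrier less the nitro member's, goes from -7.4 kcal/mol to -7.3 kcal/mol: a move of 0.1 kcal/mol.

For the 66 pairs counted in this class, which 88 reactions make up, the sizes of the moves have these medians: 0.6 kcal/mol for a barrier, 0.2 kcal/mol for a gap; for eight of ten gaps the move is 0.4 kcal/mol or less; among the 43 pairs with a called gap in the gas phase the order is the same in the conductor-like model of toluene for 42, the other way round for none and too close to call for 1; this pair is among those counted.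

For a further pair of this class, the gap in the gas phase carries over to the conductor-like model of toluene as it is, within 0.4 kcal/mol in eight cases of ten; a single barrier is another matter: its median move, 0.6 kcal/mol, is at least twice the gap's, 0.2 kcal/mol; how true the continuum model is lies outside these numbers.

Worked on this pair: a move of 0.1 kcal/mol, within the 0.4 kcal/mol that eight of ten keep; the methyl member has the lower barrier in the gas phase and in the conductor-like model of toluene alike: the order holds.

How often such an estimate holds was counted on some computed cases of the class; for further cases it may hold less often.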